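The forecaster pictured a closed loop as soon as it saw the structures. It reasoned that the methyl hydrogen would swing across to the amide carbon while the rest of the chain rearranged around it.

The starting material is `[CH3:5]/[CH:3]=[C:2](/C)[C:8](=O)[C:7](N)=O`, an unsaturated ketone whose carbonyl carbon C8 carries a primary amide through C7. The labelled form is `C/[C:2]([C:8](=O)[C:7](N)=O)=[CH:3]/[CH3:5]`. The products are `[CH2:5]=[CH:3][C:2](C)=[C:8]=O` and `N[CH:7]=O`. Reading the drawings, C5-H5 breaks and C8-C7 breaks, while C7-H5 forms. The double bond drawn between C2 and C3 appears in the product between C3 and C5, and C8 ends up doubly bonded to C2. The reacting atoms C5, C3, C2, C8, C7 and H5 make up a ring of six atoms.

The forecaster reasoned that two things would make this costly. It thought that a carbon would be a poorer landing place for the hydrogen than an oxygen, because the amide nitrogen was thought to feed electrons to C7 already. It argued that the link between the two acyl carbons should be strong in the starting material, and that the new cumulated fragment would get only limited help from its vinyl and methyl groups. The forecaster assumed that the energy balance would be near even or somewhat unfavourable, so it expected a transition state in the middle of the path. It expected the barrier to lie a little above that of a related fragmentation that hands its hydrogen to oxygen. The forecaster pictured the hydrogen roughly midway at the top, with the new bond to C7 expected to be still stretched beyond its final length. It guessed that the bond between C8 and C7 would be clearly elongated but still not severed.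

Now to the geometry. In the calculation, the path runs in one stage. The hydrogen starts with C5-H5 at 1.10 Å at the reactant end of the path, and the saddle point has C5-H5 at 1.45 Å at the transition state. On the receiving side the optimised saddle point shows C7-H5 at 1.36 Å, and the finished formamide has C7-H5 at 1.12 Å at the product end of the path. For this new bond, the blind forecast of 1.45 Å for C7-H5 at the transition state is 0.09 Å longer than the calculated value and counts as a hit. The two distances to the hydrogen can be set side by side: C7-H5 at the transition state, 1.36 Å, is shorter than C5-H5, 1.45 Å.

The next bond to ask about is the one between the two carbonyl carbons. It begins with C8-C7 at 1.55 Å at the reactant end of the path and reaches C8-C7 at 2.17 Å at the transition state. The forecast of 2.05 Å for C8-C7 is 0.12 Å shorter than the calculated value and counts as a hit.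

How far has each bond come at the top? A word on definitions is needed here: charges are IAO charges and bond orders are Wiberg bond orders in the IAO basis, at B3LYP-D3(BJ)/def2-SVP. By that measure C7-H5 has made 53% of its change in bond order at the transition state, and C5-H5 has made 58% of its change in bond order. For the carbon-carbon link, C8-C7 has made 69% of its change in bond order. Across the set, the three forming and breaking bonds have made 60% of their change in bond order on average. The carbon chain at that point has a C5-C3 bond order of 1.39, a C2-C3 bond order of 1.42 and a C8-C2 bond order of 1.30. On where the saddle point sits along the path, the blind forecast that the transition state would be central does not hold: the transition state is late.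

What remains is the energy. As a convention, energies are given in electronic energy at ωB97M-V/def2-TZVP//B3LYP-D3(BJ)/def2-SVP in the gas phase, unless something else is named, and a barrier is counted from the minimum at the reactant end of the path. The fragmentation comes out with a reaction energy of 26.6 kcal/mol in electronic energy between the minima at the two ends of the path at ωB97M-V/def2-TZVP//B3LYP-D3(BJ)/def2-SVP in the gas phase. At this level, that is further uphill than the near-even or somewhat unfavourable balance the forecaster assumed. For the climb itself the geometry level yields a 64.8 kcal/mol barrier in electronic energy above the minimum at the reactant end of the path at B3LYP-D3(BJ)/def2-SVP in the gas phase. A second functional on the same geometries returns a 69.1 kcal/mol barrier in electronic energy above the minimum at the reactant end of the path at M06-2X/def2-TZVP//B3LYP-D3(BJ)/def2-SVP in the gas phase. The reference functional of this account has a 69.7 kcal/mol barrier in electronic energy above the minimum at the reactant end of the path at ωB97M-V/def2-TZVP//B3LYP-D3(BJ)/def2-SVP in the gas phase. Against that number, the blind forecast of 54.0 kcal/mol for the barrier in electronic energy above the minimum at the reactant end of the path at ωB97M-V/def2-TZVP//B3LYP-D3(BJ)/def2-SVP in the gas phase lies 15.7 kcal/mol under the calculated value.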